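How much does the barrier of this step depend on the level of theory?

Let us start with the drawing, because the structures come before any number: `c1csc([C:3]#[N+:1][O-:2])c1.CCO[C:5]#[CH:7]>>CCO[c:5]1[o:2][n:1][c:3](-c2cccs2)[cH:7]1`. C3 carries the thiophene ring, bonded through the ring carbon next to sulfur, and it is triply bonded to N1. N1 bears the positive charge, and O2, bonded to N1, bears the negative one. In the other molecule, C5 carries the ethoxy group, C7 carries a hydrogen, and a triple bond joins the two.

As drawn, from left to right, this step is a 1,3-dipolar cycloaddition of a nitrile oxide to an alkyne.

Two bonds form, C3-C7 and O2-C5. On the right, O2, N1, C3, C7 and C5 make up a ring of five atoms, with the ethoxy group on C5 and the thiophene ring on C3.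

In the calculation, the saddle point and the minima on both sides were optimised at B3LYP-D3(BJ)/def2-SVP, and at the saddle point the reacting atoms form a ring of five atoms. Each other level here is a single point on those geometries. Two questions are open: how high is the barrier at the level of the geometry, and what does each other level give for these same structures?

Energies are given in electronic energy at B3LYP-D3(BJ)/def2-SVP in the gas phase and a barrier is counted from the separated molecules, unless something else is named. The climb to the saddle point comes out as a 7.7 kcal/mol barrier at B3LYP-D3(BJ)/def2-SVP in the gas phase, in electronic energy, above the separated molecules. For the step as a whole, the calculation finds a reaction energy of -89.7 kcal/mol at B3LYP-D3(BJ)/def2-SVP in the gas phase, in electronic energy, between the separate, relaxed molecules of the two sides.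

Now take the first of the other levels. The saddle point carries a 10.4 kcal/mol barrier at PBE0-D3(BJ)/def2-TZVP//B3LYP-D3(BJ)/def2-SVP in the gas phase, in electronic energy, above the separated molecules. The step as a whole has a reaction energy of -93.8 kcal/mol at PBE0-D3(BJ)/def2-TZVP//B3LYP-D3(BJ)/def2-SVP in the gas phase, in electronic energy, between the separate, relaxed molecules of the two sides. Going from B3LYP-D3(BJ)/def2-SVP to PBE0-D3(BJ)/def2-TZVP//B3LYP-D3(BJ)/def2-SVP, in electronic energy in the gas phase, raises the barrier, counted from the separated molecules, by 2.7 kcal/mol.

What does the next level give for these structures? The saddle point now carries a 12.8 kcal/mol barrier at ωB97M-V/def2-TZVP//B3LYP-D3(BJ)/def2-SVP in the gas phase, in electronic energy, above the separated molecules. For the whole step there is a reaction energy of -95.0 kcal/mol at ωB97M-V/def2-TZVP//B3LYP-D3(BJ)/def2-SVP in the gas phase, in electronic energy, between the separate, relaxed molecules of the two sides. Going from B3LYP-D3(BJ)/def2-SVP to ωB97M-V/def2-TZVP//B3LYP-D3(BJ)/def2-SVP, in electronic energy in the gas phase, raises the barrier, counted from the separated molecules, by 5.1 kcal/mol.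

One level remains, and the same two questions go to it. The saddle point has a 13.1 kcal/mol barrier at ωB97X-D/6-311+G(d,p)//B3LYP-D3(BJ)/def2-SVP in the gas phase, in electronic energy, above the separated molecules. The whole step comes with a reaction energy of -91.1 kcal/mol at ωB97X-D/6-311+G(d,p)//B3LYP-D3(BJ)/def2-SVP in the gas phase, in electronic energy, between the separate, relaxed molecules of the two sides. Going from B3LYP-D3(BJ)/def2-SVP to ωB97X-D/6-311+G(d,p)//B3LYP-D3(BJ)/def2-SVP, in electronic energy in the gas phase, raises the barrier, counted from the separated molecules, by 5.4 kcal/mol.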